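`C[N:4]1[C:8](=[O:9])[C:1](=O)[C:2](Cl)=[C:7]1c1ccc(Br)cc1>>C/[N:4]=[C:7](\c1ccc(Br)cc1)[C:2](Cl)=[C:1]=O.[C-:8]#[O+:9]`

`C[N:4]1[C:8](=[O:9])[C:1](=O)[C:2](Cl)=[C:7]1c1c(F)c(F)c(F)c(F)c1F>>C/[N:4]=[C:7](\c1c(F)c(F)c(F)c(F)c1F)[C:2](Cl)=[C:1]=O.[C-:8]#[O+:9]`

The two reactions drawn here belong to one class: read from left to right, each is a loss of carbon monoxide from a pyrrole-2,3-dione to an imidoylketene.

Both reactions start from the same core, a five-membered ring of N4, C8, C1, C2 and C7. N4 carries a methyl group. C8 bears O9 as a carbonyl group, and C1, bonded to C8, is a ketone carbonyl carbon. C2 carries chlorine and is doubly bonded to C7. In the 4-bromophenyl member and in the pentafluorophenyl member alike, two ring bonds break: N4-C8 and C8-C1. These two breaks remove C8 with O9 from the ring, and C8-O9 becomes the triple bond of carbon monoxide. No bond forms between atoms that were unbonded in the ring. N4-C7 rises to a double bond, and N4, still with its methyl group, is now an imine nitrogen. C2-C7 drops to a single bond. C1-C2 rises to a double bond, and C1 keeps its oxygen as the carbonyl end of a ketene, with chlorine still on C2. The one group that differs stands on C7. The 4-bromophenyl member has there a phenyl ring with bromine opposite the point of attachment; the pentafluorophenyl member has a phenyl ring with fluorine on all five remaining carbons. C7 is an end of neither broken bond; it is bonded directly to N4, an end of N4-C8. The products of each reaction are carbon monoxide and the open-chain ketene, which carries the group on its imine carbon C7.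

Both kinds of energy are computed on one set of geometries, optimised at B3LYP-D3(BJ)/def2-SVP, with the harmonic frequencies from there; for either member a barrier is the height above the reactant at its lowest located minimum; a gap is called only where it is larger than 1.0 kcal/mol; the level B3LYP-D3(BJ)/def2-SVP and the gas phase apply to every barrier here; 298.15 K and 1 atm, ideal gas, are the conditions of the free energies. In electronic energy the barrier is 50.5 kcal/mol for the 4-bromophenyl member and 48.2 kcal/mol for the pentafluorophenyl member; the gap is 2.3 kcal/mol, and the lower barrier is the pentafluorophenyl member's. In free energy the calculation gives 45.3 kcal/mol for the 4-bromophenyl member and 43.1 kcal/mol for the pentafluorophenyl member; the pentafluorophenyl member's is the lower by 2.2 kcal/mol. Going from electronic energy to free energy, the barrier of the 4-bromophenyl member moves by -5.2 kcal/mol, that of the pentafluorophenyl member by -5.1 kcal/mol; with its sign, as the pentafluorophenyl member's barrier less the 4-bromophenyl member's, the gap reads -2.3 kcal/mol and then -2.2 kcal/mol: a move of 0.1 kcal/mol. Across 218 counted pairs of 155 reactions in this class, the median size of a barrier's move is 4.6 kcal/mol, that of a gap's move 0.3 kcal/mol; 0.7 kcal/mol or less is the move of eight gaps in ten; 152 of the pairs have a gap that is called in electronic energy: in free energy the order is kept in 146 of these, turned round in none and too close to call in 6; this pair is one of those counted. If a further pair of this class is in question, carry the gap over from electronic energy to free energy unchanged and allow 0.7 kcal/mol, which covers eight cases of ten; against a gap's 0.3 kcal/mol, a barrier's own median move is 4.6 kcal/mol: twice as much or more; how true the harmonic treatment is lies outside these numbers. This pair's own move of the gap, 0.1 kcal/mol, lies within the 0.7 kcal/mol that covers eight cases of ten; the pentafluorophenyl member has the lower barrier in electronic energy and in free energy alike: the order holds.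

How often such an estimate holds was counted on some computed cases of the class; for further cases it may hold less often.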